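In the diene `[CH2:2]=[C:6](C)[C:3](=[CH2:5])C(=O)OC` an ester group sits on C3 and a methyl group on C6, the two inner carbons, while the methylene ends are C5 and C2. In the aldehyde `[O:1]=[CH:4]C(F)F` a difluoromethyl group sits on the carbonyl carbon C4, which carries O1 by a double bond. The step as drawn runs `COC(=O)[C:3]([C:6](C)=[CH2:2])=[CH2:5].FC(F)[CH:4]=[O:1]>>COC(=O)[C:3]1=[C:6](C)[CH2:2][O:1][C@H:4](C(F)F)[CH2:5]1`. The step drawn here, read from left to right, is a hetero-Diels-Alder reaction of a diene with a heterodienophile.

What must change? C5-C4 is a new bond and C2-O1 is a new bond. In the same step C4-O1 drops to a single bond, C5-C3 drops to a single bond and C6-C2 drops to a single bond, while C3-C6 rises to a double bond. The product `COC(=O)[C:3]1=[C:6](C)[CH2:2][O:1][C@H:4](C(F)F)[CH2:5]1` is a six-membered ring holding O1, with the ester group on C3 at the ring double bond.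

What should the structures alone promise? The forecaster reasoned that the difluoromethyl group made the aldehyde carbon strongly electrophilic. It thought that the ester group polarized the diene and, mistakenly, that this gave C5 nucleophilic character, whereas the ester is a pi acceptor and makes C5 electrophilic. The forecaster judged the diene only weakly electron-rich. It expected a barrier pulled down somewhat by the fluorinated partner. The forecaster reasoned that two pi bonds were traded for two sigma bonds. It expected a clearly exothermic step in electronic energy. It thought the strong carbonyl pi bond would make the step somewhat less exothermic than an all-carbon counterpart.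

How high is the climb to the saddle point? What follows is electronic energy at ωB97M-V/def2-TZVP on geometries from B3LYP-D3(BJ)/def2-SVP in the gas phase, with each barrier counted from the separated molecules, wherever nothing else is named. The calculation arrives at a barrier that comes to 18.9 kcal/mol in electronic energy above the separated molecules at ωB97M-V/def2-TZVP//B3LYP-D3(BJ)/def2-SVP in the gas phase. The blind forecast of 22.0 kcal/mol for the barrier in electronic energy above the separated molecules at ωB97M-V/def2-TZVP//B3LYP-D3(BJ)/def2-SVP in the gas phase was 3.1 kcal/mol too high.

From where is that climb counted? The count can start at either of two places: the separated molecules or the complex of the partners. The second start gives a barrier that comes to 22.3 kcal/mol in electronic energy above the complex of the two partners at ωB97M-V/def2-TZVP//B3LYP-D3(BJ)/def2-SVP in the gas phase. Counted from the complex of the two partners the barrier in electronic energy at B3LYP-D3(BJ)/def2-SVP in the gas phase is 6.2 kcal/mol higher than counted from the separated molecules. One caution: in a basis of this size each partner borrows the other's basis functions once the two are close, which lowers the complex and the transition state by a few kcal/mol against the separated molecules (basis-set superposition).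

What do other levels make of the same structures? On the geometries optimised at B3LYP-D3(BJ)/def2-SVP, the saddle point's and those of the minima on both sides, the barrier in electronic energy above the separated molecules in the gas phase comes to 11.4 kcal/mol at B3LYP-D3(BJ)/def2-SVP, 16.9 kcal/mol at M06-2X/6-311+G(d,p), 13.7 kcal/mol at PBE0-D3(BJ)/def2-TZVP, 18.3 kcal/mol at ωB97X-D/6-311+G(d,p) and 18.9 kcal/mol at ωB97M-V/def2-TZVP. Set against the geometry's own level, going from B3LYP-D3(BJ)/def2-SVP to M06-2X/6-311+G(d,p)//B3LYP-D3(BJ)/def2-SVP, in electronic energy in the gas phase, raises the barrier, counted from the separated molecules, by 5.5 kcal/mol. Next, going from B3LYP-D3(BJ)/def2-SVP to PBE0-D3(BJ)/def2-TZVP//B3LYP-D3(BJ)/def2-SVP, in electronic energy in the gas phase, raises the barrier, counted from the separated molecules, by 2.3 kcal/mol. Then, going from B3LYP-D3(BJ)/def2-SVP to ωB97X-D/6-311+G(d,p)//B3LYP-D3(BJ)/def2-SVP, in electronic energy in the gas phase, raises the barrier, counted from the separated molecules, by 6.9 kcal/mol.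

What does a continuum around the molecules do to the barrier? With one medium, going from the gas phase to a conductor-like polarizable continuum model of acetonitrile at B3LYP-D3(BJ)/def2-SVP, in electronic energy, moves the barrier, counted from the separated molecules, by 0.7 kcal/mol: the two values count as about the same, and going from the gas phase to the SMD (solvation model based on density) continuum model of acetonitrile at B3LYP-D3(BJ)/def2-SVP, in electronic energy, moves the barrier, counted from the separated molecules, by 0.2 kcal/mol: the two values count as about the same. With the other, going from the gas phase to a conductor-like polarizable continuum model of toluene at B3LYP-D3(BJ)/def2-SVP, in electronic energy, moves the barrier, counted from the separated molecules, by 0.3 kcal/mol: the two values count as about the same, and going from the gas phase to the SMD (solvation model based on density) continuum model of toluene at B3LYP-D3(BJ)/def2-SVP, in electronic energy, moves the barrier, counted from the separated molecules, by 0.1 kcal/mol: the two values count as about the same.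

Where does the step lead? The path shows a reaction energy that comes to -30.6 kcal/mol in electronic energy between the minima at the two ends of the path at B3LYP-D3(BJ)/def2-SVP in the gas phase. It also shows a reaction energy that comes to -31.5 kcal/mol in electronic energy between the minima at the two ends of the path at ωB97M-V/def2-TZVP//B3LYP-D3(BJ)/def2-SVP in the gas phase. The calculation adds a reaction energy that comes to -38.8 kcal/mol in electronic energy between the separate, relaxed molecules of the two sides at ωB97M-V/def2-TZVP//B3LYP-D3(BJ)/def2-SVP in the gas phase. The blind forecast of -22.0 kcal/mol for the reaction energy in electronic energy between the separate, relaxed molecules of the two sides at ωB97M-V/def2-TZVP//B3LYP-D3(BJ)/def2-SVP in the gas phase was 16.8 kcal/mol too high.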